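I start with the two molecules. In `C[C:9]#[C:7]C` each of C7 and C9 carries a methyl group, and those two carbons share the triple bond. In `CCC[S:8][OH:5]` S8 carries a propyl chain and O5, and O5 carries H5.

Now I write the whole step down: `C[C:9]#[C:7]C.CCC[S:8][OH:5]>>CCC[S@:8](/[C:7](C)=[CH:9]/C)=[O:5]`.

As drawn, from left to right, this step is a syn addition of a sulfenic acid to an alkyne over five centres, giving the vinyl sulfoxide.

I count the changes in the drawing. Two bonds form: C9-H5 and C7-S8. One breaks: O5-H5. C9-C7 is drawn triple on the left and double on the right. The sulfur-oxygen bond is drawn single on the left and double on the right.

The saddle point and the minima on both sides were optimised at B3LYP-D3(BJ)/def2-SVP. Every other level is a single point on those structures. So I have two open questions. How high is this saddle point at each level? How far does each number lie from the one at the geometry's own level?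

I fix the convention: here the level is B3LYP-D3(BJ)/def2-SVP in the gas phase, energies are told in electronic energy and a barrier is measured from the separated molecules, save where something else is named. I begin at home, where the step has a barrier of 11.2 kcal/mol above the separated molecules, in electronic energy at B3LYP-D3(BJ)/def2-SVP in the gas phase.

I go through the names in order: the level nearest in name, then the level that keeps the basis set, then the last one. The nearest name brings a barrier of 17.5 kcal/mol above the separated molecules, in electronic energy at B3LYP/6-31G(d)//B3LYP-D3(BJ)/def2-SVP in the gas phase. The level with the basis set kept brings a barrier of 16.2 kcal/mol above the separated molecules, in electronic energy at ωB97X-D/def2-SVP//B3LYP-D3(BJ)/def2-SVP in the gas phase. The last one brings a barrier of 17.0 kcal/mol above the separated molecules, in electronic energy at ωB97M-V/def2-TZVP//B3LYP-D3(BJ)/def2-SVP in the gas phase.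

What about the two ends of the step, `CC#CC` with `CCCSO` on one side and `C/C=C(\C)[S@](=O)CCC` on the other? I begin at home again, with a -23.3 kcal/mol reaction energy between the separate, relaxed molecules of the two sides, in electronic energy at B3LYP-D3(BJ)/def2-SVP in the gas phase. Next comes a -20.6 kcal/mol reaction energy between the separate, relaxed molecules of the two sides, in electronic energy at B3LYP/6-31G(d)//B3LYP-D3(BJ)/def2-SVP in the gas phase. After that I have a -22.5 kcal/mol reaction energy between the separate, relaxed molecules of the two sides, in electronic energy at ωB97X-D/def2-SVP//B3LYP-D3(BJ)/def2-SVP in the gas phase. I close this list with a -28.0 kcal/mol reaction energy between the separate, relaxed molecules of the two sides, in electronic energy at ωB97M-V/def2-TZVP//B3LYP-D3(BJ)/def2-SVP in the gas phase.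

Now the second question, for the barriers, in the same order of levels. From B3LYP-D3(BJ)/def2-SVP to B3LYP/6-31G(d)//B3LYP-D3(BJ)/def2-SVP the barrier, counted from the separated molecules, rises by 6.3 kcal/mol; both barriers are in electronic energy in the gas phase. For the level that keeps the basis set, from B3LYP-D3(BJ)/def2-SVP to ωB97X-D/def2-SVP//B3LYP-D3(BJ)/def2-SVP the barrier, counted from the separated molecules, rises by 5.0 kcal/mol; both barriers are in electronic energy in the gas phase. And for the last one, from B3LYP-D3(BJ)/def2-SVP to ωB97M-V/def2-TZVP//B3LYP-D3(BJ)/def2-SVP the barrier, counted from the separated molecules, rises by 5.8 kcal/mol; both barriers are in electronic energy in the gas phase.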